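How much does the barrier of this step differ from one level of theory to another?

Look at the two molecules in `CO[C:7](=[CH2:3])/[CH:9]=[CH:6]/C.CC(=O)[C:8]#[CH:5]>>CO[C:7]1=[CH:9][C@H:6](C)[C:8](C(C)=O)=[CH:5][CH2:3]1`. In the diene, a methoxy group sits on C7, right beside the methylene end C3, and a methyl group sits on C6, at the other end of the diene. In the alkyne, an acetyl group sits on C8, while C5 carries a hydrogen. The new bonds join those ends: C3-C5 forms and C6-C8 forms. In the drawing, C7-C9 rises to a double bond, C3-C7 and C9-C6 each drop to a single bond, and C5-C8 goes from a triple bond to a double bond. The product holds a six-membered ring.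

The step drawn here, read from left to right, is a Diels-Alder reaction with an alkyne as the dienophile.

Turning an acyl group about its bond to the alkyne carbon can give more than one saddle point, and only one of them is given here, so its barrier is not shown to be the lowest; in a check of twelve reactions of ester and ketone alkynes (b3lyp-d3bj with def2-svp, three starts each, one group turned) two or three were found, the next about as high as the lowest on ten.

At the saddle point the reacting atoms form a ring of six atoms. That saddle point and the minima on both sides were optimised at B3LYP-D3(BJ)/def2-SVP, and each other level here is a single point on those structures. How high is the barrier on them, and how far does the number differ from level to level?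

The setting, unless another is named: electronic energy, B3LYP-D3(BJ)/def2-SVP, the gas phase, with a barrier measured from the separated molecules. For this step the calculation gives an 8.3 kcal/mol barrier at B3LYP-D3(BJ)/def2-SVP in the gas phase, in electronic energy, above the separated molecules, together with a reaction energy of -69.2 kcal/mol at B3LYP-D3(BJ)/def2-SVP in the gas phase, in electronic energy, between the separate, relaxed molecules of the two sides.

What comes with B3LYP/6-31G(d)? Its single point yields a 15.7 kcal/mol barrier at B3LYP/6-31G(d)//B3LYP-D3(BJ)/def2-SVP in the gas phase, in electronic energy, above the separated molecules, beside a reaction energy of -61.1 kcal/mol at B3LYP/6-31G(d)//B3LYP-D3(BJ)/def2-SVP in the gas phase, in electronic energy, between the separate, relaxed molecules of the two sides. From B3LYP-D3(BJ)/def2-SVP to B3LYP/6-31G(d)//B3LYP-D3(BJ)/def2-SVP the barrier, counted from the separated molecules, rises by 7.4 kcal/mol; both barriers are in electronic energy in the gas phase.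

And with B3LYP-D3(BJ)/def2-TZVP? Here the step has an 11.2 kcal/mol barrier at B3LYP-D3(BJ)/def2-TZVP//B3LYP-D3(BJ)/def2-SVP in the gas phase, in electronic energy, above the separated molecules, beside a reaction energy of -61.2 kcal/mol at B3LYP-D3(BJ)/def2-TZVP//B3LYP-D3(BJ)/def2-SVP in the gas phase, in electronic energy, between the separate, relaxed molecules of the two sides. From B3LYP-D3(BJ)/def2-SVP to B3LYP-D3(BJ)/def2-TZVP//B3LYP-D3(BJ)/def2-SVP the barrier, counted from the separated molecules, rises by 2.9 kcal/mol; both barriers are in electronic energy in the gas phase.

Now turn to M06-2X/6-31G(d). On the same structures the step shows a 13.2 kcal/mol barrier at M06-2X/6-31G(d)//B3LYP-D3(BJ)/def2-SVP in the gas phase, in electronic energy, above the separated molecules, with a reaction energy of -71.5 kcal/mol at M06-2X/6-31G(d)//B3LYP-D3(BJ)/def2-SVP in the gas phase, in electronic energy, between the separate, relaxed molecules of the two sides. From B3LYP-D3(BJ)/def2-SVP to M06-2X/6-31G(d)//B3LYP-D3(BJ)/def2-SVP the barrier, counted from the separated molecules, rises by 4.9 kcal/mol; both barriers are in electronic energy in the gas phase.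

What about M06-2X/def2-TZVP? This single point yields a 16.3 kcal/mol barrier at M06-2X/def2-TZVP//B3LYP-D3(BJ)/def2-SVP in the gas phase, in electronic energy, above the separated molecules, beside a reaction energy of -64.5 kcal/mol at M06-2X/def2-TZVP//B3LYP-D3(BJ)/def2-SVP in the gas phase, in electronic energy, between the separate, relaxed molecules of the two sides. From B3LYP-D3(BJ)/def2-SVP to M06-2X/def2-TZVP//B3LYP-D3(BJ)/def2-SVP the barrier, counted from the separated molecules, rises by 8.0 kcal/mol; both barriers are in electronic energy in the gas phase.

That leaves ωB97M-V/def2-TZVP. For the same step we have a 17.3 kcal/mol barrier at ωB97M-V/def2-TZVP//B3LYP-D3(BJ)/def2-SVP in the gas phase, in electronic energy, above the separated molecules, with a reaction energy of -66.8 kcal/mol at ωB97M-V/def2-TZVP//B3LYP-D3(BJ)/def2-SVP in the gas phase, in electronic energy, between the separate, relaxed molecules of the two sides. From B3LYP-D3(BJ)/def2-SVP to ωB97M-V/def2-TZVP//B3LYP-D3(BJ)/def2-SVP the barrier, counted from the separated molecules, rises by 9.0 kcal/mol; both barriers are in electronic energy in the gas phase.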